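`COC(=O)O[C:6]1=[C:7](C(=O)OC)[C@H:8]2O[C@@H:2]1[CH:9]=[CH:1]2`

Start with the drawing. The ring has two alkene units. C6 and C7 form the substituted one: C6 carries the methyl carbonate group through an oxygen, and C7 carries the methyl ester group. C6 is bonded to the bridgehead C2, and C7 is bonded to the bridgehead C8. The two bridgeheads share the bridging oxygen. The other alkene unit, between C1 and C9, carries only hydrogens, with C1 tied to C8 and C9 tied to C2. Neither substituent sits on a carbon of a bond that breaks, but both sit one atom away from a bridgehead.

The step as drawn: `COC(=O)O[C:6]1=[C:7](C(=O)OC)[C@H:8]2O[C@@H:2]1[CH:9]=[CH:1]2>>COC(=O)O[c:6]1[c:7](C(=O)OC)[cH:8]o[cH:2]1.[CH:1]#[CH:9]`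

As drawn, from left to right, this step is a retro-Diels-Alder loss of an alkyne from a 7-oxanorbornadiene to a furan.

C8-C1 and C2-C9 break. C9-C1 rises to a triple bond, and that two-carbon piece leaves as acetylene. The atoms left behind, C2, C6, C7, C8 and the oxygen, make up the furan ring.

The forecaster reasoned that the new furan ring should repay part of the cost of the two sigma bonds. Acetylene would be a poor leaving fragment, so the step should still need thermal activation. The forecaster expected a reaction that costs energy on balance, since two strong sigma bonds would be lost and only two pi bonds plus the stabilisation of the furan ring would be gained.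

Now for the numbers: unless something else is named, an energy here is an electronic energy at ωB97M-V/def2-TZVP on geometries from B3LYP-D3(BJ)/def2-SVP in the gas phase, and a barrier is counted from the reactant at its lowest located minimum. The calculation finds a 43.5 kcal/mol barrier in electronic energy above the reactant at its lowest located minimum at ωB97M-V/def2-TZVP//B3LYP-D3(BJ)/def2-SVP in the gas phase. The blind forecast of 34.0 kcal/mol for the barrier in electronic energy above the reactant at its lowest located minimum at ωB97M-V/def2-TZVP//B3LYP-D3(BJ)/def2-SVP in the gas phase lies 9.5 kcal/mol under the calculated value.

Next, the same saddle point in other kinds of energy. First on the ladder comes a 40.1 kcal/mol barrier in electronic energy with zero-point energy above the reactant at its lowest located minimum at ωB97M-V/def2-TZVP//B3LYP-D3(BJ)/def2-SVP in the gas phase. Then there is a 40.7 kcal/mol barrier in enthalpy above the reactant at its lowest located minimum at ωB97M-V/def2-TZVP//B3LYP-D3(BJ)/def2-SVP in the gas phase. Free energy appears as a 39.4 kcal/mol barrier in free energy (harmonic, 1 atm) above the reactant at its lowest located minimum at ωB97M-V/def2-TZVP//B3LYP-D3(BJ)/def2-SVP in the gas phase. The low modes get their own treatment in a 39.6 kcal/mol barrier in free energy (low modes after Grimme, 1 atm) above the reactant at its lowest located minimum at ωB97M-V/def2-TZVP//B3LYP-D3(BJ)/def2-SVP in the gas phase.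

The shifts are worth noting too, taken on the geometry method itself. For the first rung, going from electronic energy to electronic energy with zero-point energy at B3LYP-D3(BJ)/def2-SVP in the gas phase lowers the barrier, counted from the reactant at its lowest located minimum, by 3.4 kcal/mol. For the last one so far, going from electronic energy to free energy (low modes after Grimme, 1 atm) at B3LYP-D3(BJ)/def2-SVP in the gas phase lowers the barrier, counted from the reactant at its lowest located minimum, by 3.9 kcal/mol.

A standard state says which fixed reference a free energy belongs to: a pressure for a gas, a molar concentration for a dissolved species. The molar pair consists of a 39.4 kcal/mol barrier in free energy (harmonic, 1 M) above the reactant at its lowest located minimum at ωB97M-V/def2-TZVP//B3LYP-D3(BJ)/def2-SVP in the gas phase and a 39.6 kcal/mol barrier in free energy (low modes after Grimme, 1 M) above the reactant at its lowest located minimum at ωB97M-V/def2-TZVP//B3LYP-D3(BJ)/def2-SVP in the gas phase.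

Last, where the step leads. The geometry method has a reaction energy in electronic energy between the minima at the two ends of the path at B3LYP-D3(BJ)/def2-SVP in the gas phase that comes to 11.1 kcal/mol. The same two minima also carry a reaction energy in electronic energy between the minima at the two ends of the path at ωB97M-V/def2-TZVP//B3LYP-D3(BJ)/def2-SVP in the gas phase that comes to 14.6 kcal/mol. The furan and acetylene, taken apart, show a reaction energy in electronic energy between the separate, relaxed molecules of the two sides at ωB97M-V/def2-TZVP//B3LYP-D3(BJ)/def2-SVP in the gas phase that comes to 19.5 kcal/mol. The blind forecast of 6.0 kcal/mol for the reaction energy in electronic energy between the separate, relaxed molecules of the two sides at ωB97M-V/def2-TZVP//B3LYP-D3(BJ)/def2-SVP in the gas phase lies 13.5 kcal/mol under the calculated value.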